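Look first at what is drawn. The reactant `C1OCC1[CH2:9][OH:7]` carries a hydroxymethyl group on a ring of four atoms, three carbons and one oxygen. C9 is the carbon of that side group. It holds H9, it is bonded to O7, and O7 holds H7. The ring oxygen is separated from C9 by two ring carbons, and no ring atom belongs to the reacting set.

Which bonds must change to reach `[O:7]=[CH:9]C1COC1` and `[H][H]`? C9-H9 breaks. O7-H7 breaks. H7-H9 forms, and that gives the hydrogen molecule. O7-C9 rises to a double bond. The four reacting atoms C9, H9, H7 and O7 close a ring of four atoms at the transition state.

What would you say from the structures alone? A forecaster who saw only these drawings tried it. The forecaster reasoned that two sigma bonds must be given up in a cramped four-membered array with poor overlap, so it expected a costly barrier. The forecaster thought H9 the more hydridic hydrogen and its bond to carbon the weaker of the two breaking bonds. C9-H9 should therefore stretch before H7-H9 starts to form, with H9 expected to travel toward H7. The forecaster assumed that the products lie above the alcohol, so the transition state should come late. It reasoned that one breaking bond would run in front and the other would trail, so the path should show two stages through its single saddle point.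

Now walk along the path with me. Two conventions come before any number. For the bonds, by bond order is meant the Wiberg bond order in the IAO basis. For the heights, energies are given in electronic energy at B3LYP-D3(BJ)/def2-SVP in the gas phase, unless something else is named, and a barrier is counted from the minimum at the reactant end of the path.

Where do the three hydrogen contacts stand near the reactant end of the stretch? Watch the distance between the two hydrogens beside the two bonds that still hold them: at 4% of the stretch of the path in which the bonds change the electronic energy at B3LYP-D3(BJ)/def2-SVP in the gas phase is 40.1 kcal/mol above the minimum at the reactant end of the path, with H7-H9 at 1.46 Å (bond order 0.01), C9-H9 at 1.25 Å (0.89), O7-H7 at 1.00 Å (0.76).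

Where on this stretch is the top? In the calculation, the transition state lies at 46% of the stretch of the path in which the bonds change. And how high is it? The saddle point stands for a barrier of 88.8 kcal/mol in electronic energy above the minimum at the reactant end of the path at B3LYP-D3(BJ)/def2-SVP in the gas phase. A second level on the same geometry returns a barrier of 91.0 kcal/mol in electronic energy above the minimum at the reactant end of the path at ωB97M-V/def2-TZVP//B3LYP-D3(BJ)/def2-SVP in the gas phase. On the height, then, the blind forecast of 86.0 kcal/mol for the barrier in electronic energy above the minimum at the reactant end of the path at B3LYP-D3(BJ)/def2-SVP in the gas phase lies 2.8 kcal/mol under the calculated value.

What about the position of that top among the bond changes? The blind forecast that the transition state would be late does not hold: judged by how far the bond changes have come, the transition state is central.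

Next question: how far has each bond come when the molecule stands at the top? Computed bond orders say that C9-H9 is further along than H7-H9 at the transition state. For the other breaking bond, at the transition state, H7-H9 is less advanced than O7-H7.

Now turn to a point near the product end of the stretch. Look at the same three contacts again: at 90% of the stretch of the path in which the bonds change the electronic energy at B3LYP-D3(BJ)/def2-SVP in the gas phase is 54.6 kcal/mol above the minimum at the reactant end of the path, with H7-H9 at 0.76 Å (bond order 0.81), C9-H9 at 1.83 Å (0.04), O7-H7 at 1.83 Å (0.00).

Does the path have parts? The blind forecast that the path would run in two stages does not hold: the path runs in one stage.

That leaves the sequence of the bonds, and here the forecast that C9-H9 would change before H7-H9 along the path has the numbers leaning in its favour: they put C9-H9 ahead, though not by enough on every measure for a firm call.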